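Study notes on one step, with the reaction as drawn: `c1cc(C(Nc2nc(c3c(n2)[nH]c(nc3N)=O)OC)=O)ccc1-[c:4]1[n:7][n:6][c:2](C)[n:8][n:11]1.C1C[CH:3]=[CH:5]1>>c1(nc2[nH]c(=O)nc(c2c(OC)n1)N)NC(c1ccc(cc1)[C@:4]12[N:7]=[N:6][C@@:2]([C@H:5]3CC[C@@H:3]13)(C)[N:8]=[N:11]2)=O`. In the six-membered ring of the substrate, C2 carries a methyl group. C4, across the ring, carries an aryl ring, and that ring bears an amide leading to the fused heterocycle with its methoxy group. N6 and N7 lie between C2 and C4 on one side, and N8 and N11 on the other. In the cyclobutene, C3 and C5 are the alkene carbons, each with one hydrogen, and two methylene groups close the ring.

The reaction is a cycloaddition of an alkene to a tetrazine, as far as the bicycle that still holds nitrogen.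

Two bonds form: C4-C3 and C2-C5. In the product, C3-C5 falls to a single bond, as do C4-N7, C4-N11, N6-C2 and C2-N8, while N7-N6 and N8-N11 rise to double bonds.

The forecaster had the structures, the changing bonds, the method and the questions, but no number. The forecaster judged the cyclobutene to be moderately reactive. The forecaster thought the methyl group would make the ring slightly less electrophilic. The forecaster assumed that orbital attraction would offset much of the distortion cost. From these points the forecaster inferred its barrier.

For the forming bonds, the forecaster reasoned that attack at C2 would push negative charge onto the ring nitrogens and C4, where the aryl group could stabilize it. It reasoned that a flatter C4 would preserve conjugation with the aryl ring. The forecaster expected both forming bonds to be long at the transition state, with C2-C5 the shorter and C4-C3 the longer. OrbMol v2 (a neural network potential) gave both geometries and energies. The potential mimics ωB97M-V/def2-TZVPD. A small network taught on like steps at the potential's target DFT level corrected both geometries and energies.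

Now the transition state. The computed structure has a C4-C3 length of 2.17 Å and C2-C5 at 2.12 Å at the saddle. The guess of 2.30 Å for C4-C3 is 0.13 Å longer than the calculated value. The forecast of 2.20 Å for C2-C5 is 0.08 Å longer than the calculated value. The two new bonds come to a C4-C3 distance of 1.55 Å at the product end and a C2-C5 distance of 1.54 Å at the path's product end.

How far has each bond changed? The charges and the Wiberg bond orders are from GFN2-xTB. The saddle point has a bond order of 0.28 for C4-C3 at the saddle point and a bond order of 0.31 for C2-C5. The alkene carbons show a bond order of 1.52 for C3-C5. In the ring, the nitrogen-nitrogen bonds show a bond order of 1.55 for N7-N6 and a bond order of 1.54 for N8-N11. Around C4 the ring has a bond order of 1.22 for C4-N7 and a bond order of 1.24 for C4-N11. Around C2 it has a bond order of 1.23 for N6-C2 and a bond order of 1.23 for C2-N8.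

And the charge on the two partners? The cyclobutene has given up electron density at the transition state, and the substrate has taken up electron density at the saddle point.

On to the energies. For these, the scale is gas-phase electronic energy, from the separated molecules. The calculation puts the step at an activation barrier of 8.7 kcal/mol. The blind guess of 11.0 kcal/mol for the barrier lies 2.3 kcal/mol over the calculated value. For the step as a whole, the calculation gives a -30.0 kcal/mol reaction energy, between the separate, relaxed molecules of both sides. The barrier is that of a single initial conformer.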